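Read from left to right, `CO/[CH:8]=[CH:4]/[C:2](C)=[N+:6]=[N-:1]>>CO[C@@H:8]1[CH:4]=[C:2](C)[N:6]=[N:1]1` places a methoxy group on C8 and a methyl group on C2, the carbon that carries the diazo unit of N6 and N1. C8 and C4 share the double bond of the vinyl part, and C4 is joined to C2, so a chain of five atoms runs C8, C4, C2, N6, N1. One end of that chain is C8, which bears the methoxy group; the other is N1, the terminal nitrogen with the formal negative charge. One bond forms, C8-N1, and none breaks. C8-C4 drops to a single bond, C4-C2 rises to a double bond, and C2-N6 drops to a single bond. The formal charges on N6 and N1 are gone on the right, where the product holds a five-membered ring.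

As drawn, from left to right, this step is a 1,5-electrocyclisation of a vinyldiazo compound to a 3H-pyrazole.

How high is the saddle point of this step? Which number stands for its barrier as the kind of energy changes, and from which point is the count taken?

The level is ωB97M-V/def2-TZVP//B3LYP-D3(BJ)/def2-SVP in the gas phase, the energies are given in electronic energy and a barrier is counted from the reactant at its lowest located minimum, unless something else is named. On that footing the calculation finds a 25.1 kcal/mol barrier at ωB97M-V/def2-TZVP//B3LYP-D3(BJ)/def2-SVP in the gas phase, in electronic energy, above the reactant at its lowest located minimum. Zero-point energy is the first term to enter, and with it the step has a 23.9 kcal/mol barrier at ωB97M-V/def2-TZVP//B3LYP-D3(BJ)/def2-SVP in the gas phase, in electronic energy with zero-point energy, above the reactant at its lowest located minimum. Enthalpy is the next kind, and here the step shows a 23.4 kcal/mol barrier at ωB97M-V/def2-TZVP//B3LYP-D3(BJ)/def2-SVP in the gas phase, in enthalpy, above the reactant at its lowest located minimum.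

The free energy of activation is the difference in Gibbs free energy between the saddle point and the starting minimum, the quantity that enters a rate expression at a given temperature and standard state. With the harmonic treatment of all modes, the step has a 24.6 kcal/mol barrier at ωB97M-V/def2-TZVP//B3LYP-D3(BJ)/def2-SVP in the gas phase, in free energy (harmonic, 1 atm), above the reactant at its lowest located minimum. The standard state is a further choice, and the other state brings a 24.6 kcal/mol barrier at ωB97M-V/def2-TZVP//B3LYP-D3(BJ)/def2-SVP in the gas phase, in free energy (harmonic, 1 M), above the reactant at its lowest located minimum. The low modes are a separate matter, and their treatment results in a 24.5 kcal/mol barrier at ωB97M-V/def2-TZVP//B3LYP-D3(BJ)/def2-SVP in the gas phase, in free energy (low modes after Grimme, 1 atm), above the reactant at its lowest located minimum. The same treatment at the other standard state yields a 24.5 kcal/mol barrier at ωB97M-V/def2-TZVP//B3LYP-D3(BJ)/def2-SVP in the gas phase, in free energy (low modes after Grimme, 1 M), above the reactant at its lowest located minimum.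

The zero of the count remains. The path begins at a minimum of its own, and the saddle point is the same one throughout. Counted from that point, the climb comes out as a 23.5 kcal/mol barrier at ωB97M-V/def2-TZVP//B3LYP-D3(BJ)/def2-SVP in the gas phase, in electronic energy, above the minimum at the reactant end of the path.

Where does the step lead? The step has a reaction energy of -3.5 kcal/mol at B3LYP-D3(BJ)/def2-SVP in the gas phase, in electronic energy, between the minima at the two ends of the path. The same step shows a reaction energy of -13.0 kcal/mol at ωB97M-V/def2-TZVP//B3LYP-D3(BJ)/def2-SVP in the gas phase, in electronic energy, between the minima at the two ends of the path.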